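Bonds to account for in `CC(=O)[C:5]#[N+:9][S-:8].[CH2:3]=[O:6]>>CC(=O)[C:5]1=[N:9][S:8][O:6][CH2:3]1`: C5-C3 and S8-O6 have to be made, and no pair of atoms comes apart entirely. The step drawn here, read from left to right, is a 1,3-dipolar cycloaddition of a nitrile sulfide to a carbonyl group. This way round is one of two ways in which these two partners could add; calculation alone does not settle which way such partners take in an experiment.

Left side, two molecules. In `CC(=O)[C:5]#[N+:9][S-:8]`, C5 is triple-bonded to N9 and N9 is bonded to S8, with a formal positive charge on N9 and a formal negative charge on S8; an acetyl group sits on C5. Its partner `[CH2:3]=[O:6]` is formaldehyde: C3 carries two hydrogens and is double-bonded to O6. Right side, one molecule: `CC(=O)[C:5]1=[N:9][S:8][O:6][CH2:3]1`, a neutral five-membered ring of C5, N9, S8, O6 and C3. C5-C3 is the new link between the two carbons, and S8-O6 is the new link between sulfur and the old carbonyl oxygen. C3-O6 drops to a single bond. C5-N9 is now drawn as a double bond. Note that both formal charges are gone on this side.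

All energies are electronic energies in the gas phase; both levels are run on one set of geometries, from B3LYP-D3(BJ)/def2-SVP; by reaction energy is meant the difference between the separate, relaxed molecules of the two sides. This step's reaction energy reads -25.1 kcal/mol at B3LYP-D3(BJ)/def2-SVP and -27.1 kcal/mol at B3LYP-D3(BJ)/def2-TZVP: the reaction energy shifts by -2.0 kcal/mol. Within the class, over 63 counted steps, shifts run from +2.2 kcal/mol to +3.5 kcal/mol in eight cases of ten, with a median of +2.9 kcal/mol; this step, not one of those counted, lies under that span. As to a further step of the class, the estimate of the reaction energy at B3LYP-D3(BJ)/def2-TZVP is the value at B3LYP-D3(BJ)/def2-SVP plus 2.9 kcal/mol, with a margin of 0.7 kcal/mol, that span's farthest reach from its median; that margin is on the change of level alone. This step by the rule: -25.1 kcal/mol plus 2.9 kcal/mol comes to -22.2 kcal/mol; the value computed at B3LYP-D3(BJ)/def2-TZVP is -27.1 kcal/mol, a gap of 4.9 kcal/mol, outside the margin. On the same geometries the more reliable ωB97M-V/def2-TZVP gives this step a reaction energy of -37.3 kcal/mol.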